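`C[CH:7]=[C:2]=O.O=[N+]([O-])c1cccc([CH:1]=[O:9])c1`

The bonds on our board today are C7-C1, C2-O9, C7-C2 and C1-O9, in `C[CH:7]=[C:2]=O.O=[N+]([O-])c1cccc([CH:1]=[O:9])c1>>C[C@H:7]1[C:2](=O)[O:9][C@H:1]1c1cccc([N+](=O)[O-])c1`. C7-C1 forms, a new bond between the carbon that carries the methyl group and the aldehyde carbon on the benzene ring with its nitro group. C2-O9 forms as well, joining the aldehyde oxygen to the carbon that keeps its own oxygen. C7-C2 drops to a single bond, and C1-O9 drops to a single bond. The product as drawn holds a four-membered ring: C7, C2, O9 and C1.

As drawn, from left to right, this step is a [2+2] cycloaddition of a ketene with a carbonyl compound to a beta-lactone.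

The saddle point and the minima on both sides are optimised at B3LYP-D3(BJ)/def2-SVP, and every other level here is a single point on those geometries. How high does the barrier come out at each level? And how far does the number differ from one level to the next?

A word on how we count: barriers are counted from the separated molecules; unless something else is named they are given in electronic energy, in the gas phase, at B3LYP-D3(BJ)/def2-SVP. For the geometry's own level, the calculation gives a barrier of 18.3 kcal/mol in electronic energy above the separated molecules at B3LYP-D3(BJ)/def2-SVP in the gas phase. The row on our board starts with a barrier of 23.1 kcal/mol in electronic energy above the separated molecules at B3LYP/6-31G(d)//B3LYP-D3(BJ)/def2-SVP in the gas phase. Beside that entry we write a barrier of 17.1 kcal/mol in electronic energy above the separated molecules at B3LYP-D3(BJ)/6-31G(d)//B3LYP-D3(BJ)/def2-SVP in the gas phase. The next pair of entries opens with a barrier of 24.2 kcal/mol in electronic energy above the separated molecules at M06-2X/6-311+G(d,p)//B3LYP-D3(BJ)/def2-SVP in the gas phase. The entry after it is a barrier of 24.2 kcal/mol in electronic energy above the separated molecules at M06-2X/def2-TZVP//B3LYP-D3(BJ)/def2-SVP in the gas phase. The row closes with a barrier of 18.2 kcal/mol in electronic energy above the separated molecules at PBE0-D3(BJ)/def2-TZVP//B3LYP-D3(BJ)/def2-SVP in the gas phase.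

Now the reaction energies, taken in the same order of levels. We begin from a reaction energy of -30.7 kcal/mol in electronic energy between the separate, relaxed molecules of the two sides at B3LYP-D3(BJ)/def2-SVP in the gas phase. The row then opens with a reaction energy of -25.3 kcal/mol in electronic energy between the separate, relaxed molecules of the two sides at B3LYP/6-31G(d)//B3LYP-D3(BJ)/def2-SVP in the gas phase and a reaction energy of -31.5 kcal/mol in electronic energy between the separate, relaxed molecules of the two sides at B3LYP-D3(BJ)/6-31G(d)//B3LYP-D3(BJ)/def2-SVP in the gas phase. Next come a reaction energy of -31.2 kcal/mol in electronic energy between the separate, relaxed molecules of the two sides at M06-2X/6-311+G(d,p)//B3LYP-D3(BJ)/def2-SVP in the gas phase and a reaction energy of -30.5 kcal/mol in electronic energy between the separate, relaxed molecules of the two sides at M06-2X/def2-TZVP//B3LYP-D3(BJ)/def2-SVP in the gas phase. The final entry is a reaction energy of -34.8 kcal/mol in electronic energy between the separate, relaxed molecules of the two sides at PBE0-D3(BJ)/def2-TZVP//B3LYP-D3(BJ)/def2-SVP in the gas phase.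

Back to the saddle point, where we set each barrier beside the one at the geometry's own level, entry by entry. We start at the head of the row: in electronic energy in the gas phase, the change from B3LYP-D3(BJ)/def2-SVP to B3LYP/6-31G(d)//B3LYP-D3(BJ)/def2-SVP raises the barrier, counted from the separated molecules, by 4.9 kcal/mol. For its neighbour on the board, in electronic energy in the gas phase, the change from B3LYP-D3(BJ)/def2-SVP to B3LYP-D3(BJ)/6-31G(d)//B3LYP-D3(BJ)/def2-SVP lowers the barrier, counted from the separated molecules, by 1.1 kcal/mol. In the next pair of entries, in electronic energy in the gas phase, the change from B3LYP-D3(BJ)/def2-SVP to M06-2X/6-311+G(d,p)//B3LYP-D3(BJ)/def2-SVP raises the barrier, counted from the separated molecules, by 5.9 kcal/mol. For the entry after it, in electronic energy in the gas phase, the change from B3LYP-D3(BJ)/def2-SVP to M06-2X/def2-TZVP//B3LYP-D3(BJ)/def2-SVP raises the barrier, counted from the separated molecules, by 6.0 kcal/mol. At the end of the row, in electronic energy in the gas phase, the change from B3LYP-D3(BJ)/def2-SVP to PBE0-D3(BJ)/def2-TZVP//B3LYP-D3(BJ)/def2-SVP moves the barrier, counted from the separated molecules, by 0.0 kcal/mol, which counts as about the same.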